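The bonds to be made and broken can be read from the drawn reaction, `FC(F)(F)c1cccc[n:7]1.CC(C)[C:4](=[O:1])[O:9][OH:2]>>FC(F)(F)c1cccc[n+:7]1[O-:2].CC(C)[C:4]([OH:1])=[O:9]`: N7-O2 and H2-O1 form, O2-H2 and O2-O9 break. As drawn, from left to right, this step is an oxidation of a pyridine at nitrogen to its N-oxide by a peracid.

The ring nitrogen N7 carries no substituent, and the trifluoromethyl group stands on the ring carbon next to it. In the peracid, O2 is the outer oxygen of the peroxy chain and carries H2, while O9 joins O2 to C4. C4 also bears the doubly bonded O1 and the isopropyl group. O2 passes to N7, and H2 passes to O1 in the same step. On the acid side, C4-O1 drops to a single bond and O9-C4 rises to a double bond. So the peracid hands over one oxygen atom and leaves as a carboxylic acid.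

How high is the barrier of this step? Which number stands for it once zero-point energy, enthalpy and free energy are counted, and what do the treatment of low modes and the standard state do to that number? How far do other levels of theory move it on the same geometries? The barrier of one saddle point can be quoted as several numbers, all correct, and each has to carry its kind of energy, its zero, its level and its medium.

The setting, unless another is named: electronic energy, ωB97M-V/def2-TZVP//B3LYP-D3(BJ)/def2-SVP, the gas phase, with a barrier measured from the separated molecules. The calculation finds a 28.0 kcal/mol barrier at ωB97M-V/def2-TZVP//B3LYP-D3(BJ)/def2-SVP in the gas phase, in electronic energy, above the separated molecules. Next in line is zero-point energy, which gives a 27.4 kcal/mol barrier at ωB97M-V/def2-TZVP//B3LYP-D3(BJ)/def2-SVP in the gas phase, in electronic energy with zero-point energy, above the separated molecules. Enthalpy comes next, with a 27.4 kcal/mol barrier at ωB97M-V/def2-TZVP//B3LYP-D3(BJ)/def2-SVP in the gas phase, in enthalpy, above the separated molecules. Free energy in its plain harmonic treatment stands at a 39.3 kcal/mol barrier at ωB97M-V/def2-TZVP//B3LYP-D3(BJ)/def2-SVP in the gas phase, in free energy (harmonic, 1 atm), above the separated molecules. The treatment of low modes is a further choice, and here the computed value is a 40.8 kcal/mol barrier at ωB97M-V/def2-TZVP//B3LYP-D3(BJ)/def2-SVP in the gas phase, in free energy (low modes after Grimme, 1 atm), above the separated molecules. The standard state of a free energy for dissolved species is the reference concentration at which each species is counted. On that footing the harmonic treatment gives a 37.4 kcal/mol barrier at ωB97M-V/def2-TZVP//B3LYP-D3(BJ)/def2-SVP in the gas phase, in free energy (harmonic, 1 M), above the separated molecules. The treatment of low modes on the same footing gives a 38.9 kcal/mol barrier at ωB97M-V/def2-TZVP//B3LYP-D3(BJ)/def2-SVP in the gas phase, in free energy (low modes after Grimme, 1 M), above the separated molecules.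

That leaves the level of theory. Keeping the structures of the saddle point and of the minima on both sides as B3LYP-D3(BJ)/def2-SVP gave them, the barrier in electronic energy above the separated molecules in the gas phase is 16.8 kcal/mol at B3LYP-D3(BJ)/def2-SVP, 20.2 kcal/mol at B3LYP-D3(BJ)/def2-TZVP, 23.5 kcal/mol at PBE0-D3(BJ)/def2-TZVP, 28.4 kcal/mol at ωB97X-D/def2-TZVP and 28.0 kcal/mol at ωB97M-V/def2-TZVP. Each of these results can also be set against the level that supplied the geometries. One comparison keeps the functional: with B3LYP-D3(BJ)/def2-SVP as the reference, B3LYP-D3(BJ)/def2-TZVP//B3LYP-D3(BJ)/def2-SVP gives a barrier, counted from the separated molecules, that is 3.4 kcal/mol higher, in electronic energy in the gas phase. A second changes the functional: with B3LYP-D3(BJ)/def2-SVP as the reference, PBE0-D3(BJ)/def2-TZVP//B3LYP-D3(BJ)/def2-SVP gives a barrier, counted from the separated molecules, that is 6.7 kcal/mol higher, in electronic energy in the gas phase. A third does so with another functional: with B3LYP-D3(BJ)/def2-SVP as the reference, ωB97X-D/def2-TZVP//B3LYP-D3(BJ)/def2-SVP gives a barrier, counted from the separated molecules, that is 11.6 kcal/mol higher, in electronic energy in the gas phase.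

Where does the step lead? Its products are `[O-][n+]1ccccc1C(F)(F)F` and `CC(C)C(=O)O`. The path ends with a reaction energy of -19.6 kcal/mol at B3LYP-D3(BJ)/def2-SVP in the gas phase, in electronic energy, between the minima at the two ends of the path. The calculation also yields a reaction energy of -16.8 kcal/mol at ωB97M-V/def2-TZVP//B3LYP-D3(BJ)/def2-SVP in the gas phase, in electronic energy, between the minima at the two ends of the path.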